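`c12ncnc(NCC[N:4](CCC[CH2:6][Br:3])C(C)C)c2ncn1Cc1ccc(cc1)F`

The forecaster thought first of the amine nitrogen N4 and the bromine-bearing carbon C6. The reaction as drawn is `c12ncnc(NCC[N:4](CCC[CH2:6][Br:3])C(C)C)c2ncn1Cc1ccc(cc1)F>>n1(Cc2ccc(F)cc2)c2ncnc(c2nc1)NCC[N+:4]1(C(C)C)[CH2:6]CCC1.[Br-:3]`. The reaction is a cyclisation in which an amine drives out bromide from its own chain. The chain between N4 and C6 holds three further carbons, so the closure gives a five-membered ring with a positively charged nitrogen. N4-C6 forms and C6-Br3 breaks, and bromide stands apart as an anion in the products.

The forecaster reasoned that the lone pair on N4 would attack C6 from the far side of the carbon-bromine bond. It argued that charge would separate with nothing around to stabilize it. The forecaster thought that three alkyl substituents would make the amine electron-rich. The large purine-bearing side chain should help to stabilize the developing charge. The secondary amine hydrogen might reach toward the departing bromide and lend electrostatic support. Closure to a five-membered ring should carry a small penalty. The tether was thought to allow good backside alignment that would fall short of perfectly linear. The isopropyl group should raise the barrier slightly, and the primary carbon C6 should be open to attack. The forecaster weighed these effects into one figure for the barrier. It expected the carbon-bromine bond to be strongly stretched at the transition state, with strong ionic character. The forecaster reasoned that N4 would need a close approach to push out bromide, so the forming bond should be fairly advanced.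

Both geometries and energies were computed with OrbMol v2, a neural network potential. Energies are gas-phase electronic energy, counted from the path's first minimum, except where stated. The computation shows a 25.5 kcal/mol barrier. The blind guess of 21.0 kcal/mol for the barrier proved 4.5 kcal/mol too low. The ring closure carries a reaction energy of 6.2 kcal/mol, from the first minimum to the last, with the products still together as an ion pair. One initial conformer stands behind the barrier.

Next come the two changing bonds. Wiberg bond orders were taken from GFN2-xTB. The saddle point shows an N4-C6 bond order of 0.29 at the saddle and a C6-Br3 bond order of 0.58. For the bond to bromine, the reactant has C6-Br3 of length 1.95 Å at the path's reactant end. The optimised saddle point shows C6-Br3 measuring 2.47 Å at the transition state. The guess of 2.55 Å for C6-Br3 ended up 0.08 Å too long. For the bond to nitrogen, the product has N4-C6 measuring 1.53 Å at the end of the path. The saddle point places N4-C6 at 2.10 Å at the saddle point. The forecast of 2.05 Å for N4-C6 came out 0.05 Å too short. The potential mimics ωB97M-V in def2-TZVPD. The uphill reaction energy belongs to the gas phase. A polar solvent stabilises the ammonium and bromide ions, and there such a ring closure runs downhill.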